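What happens to the atoms when this sulfine meets this alkyne, and how high is the barrier of the step?

Start with the groups that sit on and next to the reacting atoms, and for that, look at the drawing: `COC(OC)/[CH:2]=[S+:9]/[O-:8].FC(F)(F)[C:3]#[CH:5]>>COC(OC)[C@H:2]1[S:9][O:8][C:3](C(F)(F)F)=[CH:5]1`. As drawn, from left to right, this step is a 1,3-dipolar cycloaddition of a sulfine (a thiocarbonyl oxide) to an alkyne.

Take the sulfine, `COC(OC)/[CH:2]=[S+:9]/[O-:8]`. Its carbon, C2, carries one hydrogen and a dimethoxymethyl group: a carbon with two methoxy groups and a hydrogen of its own. C2 is double-bonded to the sulfur S9, and S9 is bonded to the oxygen O8. The drawing puts a formal positive charge on S9 and a formal negative charge on O8.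

Now the alkyne, `FC(F)(F)[C:3]#[CH:5]`. Its triple bond joins C3 and C5. C3 carries a trifluoromethyl group, and C5 carries a hydrogen. The two methoxy groups and the three fluorine atoms all stand on carbons next to reacting atoms: the methoxy groups on the neighbour of C2, the fluorine atoms on the neighbour of C3.

Next, match the ends. C2 and O8 are the ends of the sulfine chain, with S9 between them, and C3 and C5 are the alkyne carbons. Two bonds form: C2-C5 joins the sulfine carbon to the alkyne carbon bearing the hydrogen, and O8-C3 joins the oxygen to the alkyne carbon bearing the trifluoromethyl group. At the saddle point, the reacting atoms form a ring of five atoms. In the same step, C2-S9 drops to a single bond and C5-C3 drops to a double bond.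

The product, `COC(OC)[C@@H:2]1[CH:5]=[C:3](C(F)(F)F)[O:8][S:9]1`, holds a new five-membered ring with no formal charges on S9 or O8. C2 now bears S9, C5, its hydrogen and the dimethoxymethyl group, while C3 bears O8, the trifluoromethyl group and a double bond to C5.

Geometries from B3LYP-D3(BJ)/def2-SVP; on them electronic energies in the gas phase, barriers from the separated molecules. The barrier of this step: 16.3 kcal/mol at M06-2X/def2-TZVP; 16.7 kcal/mol at ωB97M-V/def2-TZVP; the move, +0.4 kcal/mol. Eight of ten of the 511 steps of its class computed alike show a move between -1.1 kcal/mol and +0.2 kcal/mol, with a median of -0.5 kcal/mol: this step lies over the upper end of that span. The class's median move, -0.5 kcal/mol, is small: what counts on a next step of this class computed alike is the allowance: the barrier at M06-2X/def2-TZVP with the median added came within 0.7 kcal/mol of the barrier at ωB97M-V/def2-TZVP in eight of ten or more of these steps. Tried on this step: 15.8 kcal/mol expected, 16.7 kcal/mol found at ωB97M-V/def2-TZVP: off by 0.9 kcal/mol, outside the allowance.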